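`C[C:1]#[N+:2][CH-:5]/[CH:10]=[C:9](/Cl)[CH3:8]`

C1 carries a methyl group and stands at the end of a triple bond to N2, which bears a positive formal charge. Next to N2 sits C5, with one hydrogen and a negative formal charge. C5 is joined to C10, and C10 is joined by a double bond to C9. C9 bears a chlorine atom and the methyl carbon C8, and H8 is one of the hydrogens on C8. The reaction as drawn is `C[C:1]#[N+:2][CH-:5]/[CH:10]=[C:9](/Cl)[CH3:8]>>C/[CH:1]=[N:2]/[CH:5]=[CH:10]\[C:9](Cl)=[CH2:8]`.

What changes between the two sides? H8-C8 breaks and H8-C1 forms. C8-C9 rises to a double bond, C9-C10 drops to a single bond, C10-C5 rises to a double bond, and C1-N2 drops to a double bond. The formal charges on N2 and C5 are absent from the right-hand side.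

The step drawn here, read from left to right, is a [1,6] shift of hydrogen from a methyl group, cis to the dipole on the far carbon of the vinyl group, to the nitrile carbon of a C-vinyl nitrile ylide, giving a 2-azatriene.

Where do the structures come from? The saddle point and the minima on both sides were optimised at B3LYP-D3(BJ)/def2-SVP in the gas phase, and every other level is a single point on those structures. What does the barrier come to, and what does each other level do to it? Unless something else is named, barriers are counted from the reactant at its lowest located minimum and given in electronic energy, in the gas phase, at B3LYP-D3(BJ)/def2-SVP.

What does the dispersion term do to the barrier? At B3LYP-D3(BJ)/def2-SVP, in electronic energy, the D3(BJ) dispersion term lowers the barrier, counted from the reactant at its lowest located minimum, by 2.4 kcal/mol.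

And what does the single point at B3LYP/6-31G(d) do? With B3LYP-D3(BJ)/def2-SVP as the reference, B3LYP/6-31G(d)//B3LYP-D3(BJ)/def2-SVP gives a barrier, counted from the reactant at its lowest located minimum, that is 2.1 kcal/mol higher, in electronic energy in the gas phase.

How high is the barrier itself at each level? For the level of the optimisation, the calculation finds a barrier that comes to 12.8 kcal/mol above the reactant at its lowest located minimum, in electronic energy at B3LYP-D3(BJ)/def2-SVP in the gas phase. The first single point brings a barrier that comes to 15.2 kcal/mol above the reactant at its lowest located minimum, in electronic energy at B3LYP/def2-SVP//B3LYP-D3(BJ)/def2-SVP in the gas phase. The single point with the other basis set brings a barrier that comes to 14.9 kcal/mol above the reactant at its lowest located minimum, in electronic energy at B3LYP/6-31G(d)//B3LYP-D3(BJ)/def2-SVP in the gas phase.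

What remains is the energy of the whole step, from the reactant to the product. The level of the optimisation has a -17.9 kcal/mol reaction energy between the reactant and the product, each at its lowest located minimum, in electronic energy at B3LYP-D3(BJ)/def2-SVP in the gas phase. Next stands a -17.1 kcal/mol reaction energy between the reactant and the product, each at its lowest located minimum, in electronic energy at B3LYP/def2-SVP//B3LYP-D3(BJ)/def2-SVP in the gas phase. The last single point brings a -18.3 kcal/mol reaction energy between the reactant and the product, each at its lowest located minimum, in electronic energy at B3LYP/6-31G(d)//B3LYP-D3(BJ)/def2-SVP in the gas phase.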